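`CCOC(C)(C)[CH:6]=[O+:5][BH3-:3]`

C6 carries one hydrogen and a carbon that bears two methyl groups and an ethoxy group. O5 is double-bonded to C6 and also bonded to B3, and B3 bears three hydrogens, one of them H3. O5 has a formal positive charge and B3 a formal negative charge. The step as drawn is `CCOC(C)(C)[CH:6]=[O+:5][BH3-:3]>>CCOC(C)(C)[CH2:6][O:5][BH2:3]`.

As drawn, from left to right, this step is a hydride shift from boron to carbon in the Lewis adduct of a borane and a carbonyl compound.

What changes in the drawing? H3 moves from B3 to C6. The B3-H3 bond breaks and the H3-C6 bond forms, while C6-O5 drops to a single bond. On the right side, O5 and B3 carry no formal charge.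

How high should the climb be, and how much energy should the step release? The forecaster reasoned that the boron on O5 would leave C6 strongly polarised and electron poor. It expected H3 to be nucleophilic. The forecaster thought that a bent delivery over a fair distance would cost energy. It also expected the substituted carbon next to C6 to retard the approach slightly. The forecaster judged that the activated carbonyl would keep the barrier moderate. For the energy released, it reasoned that a weak boron-hydride bond and a carbonyl pi bond would be traded for a strong carbon-hydrogen bond and a strong covalent boron-oxygen bond.

So what is the height of the barrier? The level is ωB97M-V/def2-TZVP//B3LYP-D3(BJ)/def2-SVP in the gas phase and the energies are given in electronic energy, unless something else is named; a barrier is counted from the reactant at its lowest located minimum. The calculation gives a barrier of 13.3 kcal/mol in electronic energy above the reactant at its lowest located minimum at ωB97M-V/def2-TZVP//B3LYP-D3(BJ)/def2-SVP in the gas phase. The blind forecast of 13.0 kcal/mol for the barrier in electronic energy above the reactant at its lowest located minimum at ωB97M-V/def2-TZVP//B3LYP-D3(BJ)/def2-SVP in the gas phase came out 0.3 kcal/mol too low, which counts as a hit.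

Does that figure depend on the kind of energy? Zero-point energy comes in with a barrier of 12.6 kcal/mol in electronic energy with zero-point energy above the reactant at its lowest located minimum at ωB97M-V/def2-TZVP//B3LYP-D3(BJ)/def2-SVP in the gas phase. Enthalpy is the next kind, with a barrier of 12.1 kcal/mol in enthalpy above the reactant at its lowest located minimum at ωB97M-V/def2-TZVP//B3LYP-D3(BJ)/def2-SVP in the gas phase. Free energy brings a barrier of 13.3 kcal/mol in free energy (harmonic, 1 atm) above the reactant at its lowest located minimum at ωB97M-V/def2-TZVP//B3LYP-D3(BJ)/def2-SVP in the gas phase.

What about the soft vibrations? The treatment of low modes after Grimme gives each vibration an entropy between that of a harmonic oscillator and that of a free rotor, the softer the vibration the closer to the rotor, while zero-point energy and enthalpy stay harmonic. This treatment yields a barrier of 13.1 kcal/mol in free energy (low modes after Grimme, 1 atm) above the reactant at its lowest located minimum at ωB97M-V/def2-TZVP//B3LYP-D3(BJ)/def2-SVP in the gas phase.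

The standard state is the remaining question. The harmonic treatment there brings a barrier of 13.3 kcal/mol in free energy (harmonic, 1 M) above the reactant at its lowest located minimum at ωB97M-V/def2-TZVP//B3LYP-D3(BJ)/def2-SVP in the gas phase. The low-mode treatment there brings a barrier of 13.1 kcal/mol in free energy (low modes after Grimme, 1 M) above the reactant at its lowest located minimum at ωB97M-V/def2-TZVP//B3LYP-D3(BJ)/def2-SVP in the gas phase.

Where does the step lead? The path has a reaction energy of -38.0 kcal/mol in electronic energy between the minima at the two ends of the path at ωB97M-V/def2-TZVP//B3LYP-D3(BJ)/def2-SVP in the gas phase. The same path shows a reaction energy of -37.7 kcal/mol in electronic energy between the minima at the two ends of the path at B3LYP-D3(BJ)/def2-SVP in the gas phase. The two sides have a reaction energy of -38.6 kcal/mol in electronic energy between the separate, relaxed molecules of the two sides at ωB97M-V/def2-TZVP//B3LYP-D3(BJ)/def2-SVP in the gas phase. As to the reaction energy, the blind forecast of -40.0 kcal/mol for the reaction energy in electronic energy between the separate, relaxed molecules of the two sides at ωB97M-V/def2-TZVP//B3LYP-D3(BJ)/def2-SVP in the gas phase came out 1.4 kcal/mol too low, which counts as a hit.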